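I start from the ring in which the bonds change, and I read it off the reaction as drawn: `C1CC1[N+:9](=[CH2:6])[O-:1].CCOC[C:4]#[CH:8]>>CCOC[C:4]1=[CH:8][O:1][N:9](C2CC2)[CH2:6]1`. At the saddle point the reacting atoms form a ring of five atoms: O1, N9, C6, C4 and C8.

I check the ends of that ring. C6 is the methylene end of the left partner, and O1 is its oxygen. N9 carries the cyclopropyl group and links them. C4 bears the ethoxymethyl group, and C8 is the alkyne carbon with a hydrogen on it. Two bonds form: C6-C4 and O1-C8. C6-N9 drops to a single bond. C4-C8 is a triple bond on the left and a double bond on the right. As drawn, from left to right, this step is a 1,3-dipolar cycloaddition of a nitrone to an alkyne.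

The saddle point and the minima on both sides were optimised at B3LYP-D3(BJ)/def2-SVP. Every other level here is a single point on those structures. So I have two questions. How high is the barrier at the level of the geometry? What does each other level do to that barrier? Unless the sentence names something else, read every energy as electronic energy at B3LYP-D3(BJ)/def2-SVP in the gas phase and every barrier as measured from the separated molecules.

I take the shifts before any barrier, one level at a time. I begin with a new functional on the same basis set, and going from B3LYP-D3(BJ)/def2-SVP to PBE0-D3(BJ)/def2-SVP//B3LYP-D3(BJ)/def2-SVP, in electronic energy in the gas phase, lowers the barrier, counted from the separated molecules, by 1.5 kcal/mol. I try another functional on that basis set, and going from B3LYP-D3(BJ)/def2-SVP to ωB97X-D/def2-SVP//B3LYP-D3(BJ)/def2-SVP, in electronic energy in the gas phase, raises the barrier, counted from the separated molecules, by 2.3 kcal/mol. I keep this functional and change the basis set, and going from B3LYP-D3(BJ)/def2-SVP to ωB97X-D/def2-TZVP//B3LYP-D3(BJ)/def2-SVP, in electronic energy in the gas phase, raises the barrier, counted from the separated molecules, by 6.4 kcal/mol. Now I move to a new level with its own basis set, and going from B3LYP-D3(BJ)/def2-SVP to M06-2X/6-31G(d)//B3LYP-D3(BJ)/def2-SVP, in electronic energy in the gas phase, raises the barrier, counted from the separated molecules, by 1.8 kcal/mol. I keep its functional and change the basis set once again, and going from B3LYP-D3(BJ)/def2-SVP to M06-2X/6-311+G(d,p)//B3LYP-D3(BJ)/def2-SVP, in electronic energy in the gas phase, raises the barrier, counted from the separated molecules, by 4.6 kcal/mol.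

Now the barriers themselves, in the same order, starting from the level of the geometry. The calculation gives a barrier of 9.6 kcal/mol at B3LYP-D3(BJ)/def2-SVP in the gas phase, in electronic energy, above the separated molecules. Beside it I write a barrier of 8.1 kcal/mol at PBE0-D3(BJ)/def2-SVP//B3LYP-D3(BJ)/def2-SVP in the gas phase, in electronic energy, above the separated molecules. Then comes a barrier of 11.9 kcal/mol at ωB97X-D/def2-SVP//B3LYP-D3(BJ)/def2-SVP in the gas phase, in electronic energy, above the separated molecules. The next line of my notes holds a barrier of 16.0 kcal/mol at ωB97X-D/def2-TZVP//B3LYP-D3(BJ)/def2-SVP in the gas phase, in electronic energy, above the separated molecules. After that I note a barrier of 11.4 kcal/mol at M06-2X/6-31G(d)//B3LYP-D3(BJ)/def2-SVP in the gas phase, in electronic energy, above the separated molecules. My list of barriers closes with a barrier of 14.2 kcal/mol at M06-2X/6-311+G(d,p)//B3LYP-D3(BJ)/def2-SVP in the gas phase, in electronic energy, above the separated molecules.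

One question remains: what lies between the two ends of the step? I go through the levels in the same order. The starting entry is a -50.9 kcal/mol reaction energy at B3LYP-D3(BJ)/def2-SVP in the gas phase, in electronic energy, between the separate, relaxed molecules of the two sides. Next I have a -58.4 kcal/mol reaction energy at PBE0-D3(BJ)/def2-SVP//B3LYP-D3(BJ)/def2-SVP in the gas phase, in electronic energy, between the separate, relaxed molecules of the two sides. Then I write a -56.4 kcal/mol reaction energy at ωB97X-D/def2-SVP//B3LYP-D3(BJ)/def2-SVP in the gas phase, in electronic energy, between the separate, relaxed molecules of the two sides. The step also comes with a -49.8 kcal/mol reaction energy at ωB97X-D/def2-TZVP//B3LYP-D3(BJ)/def2-SVP in the gas phase, in electronic energy, between the separate, relaxed molecules of the two sides. I add a -56.1 kcal/mol reaction energy at M06-2X/6-31G(d)//B3LYP-D3(BJ)/def2-SVP in the gas phase, in electronic energy, between the separate, relaxed molecules of the two sides. The list closes with a -49.5 kcal/mol reaction energy at M06-2X/6-311+G(d,p)//B3LYP-D3(BJ)/def2-SVP in the gas phase, in electronic energy, between the separate, relaxed molecules of the two sides.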